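How far apart do the two barriers of this step stand, and what margin do I carry to a further step of the same class?

Let us start from the drawing, `CS[C:9](=[S:4])[O:2][c:1]1cccc(Oc2ccccc2)c1>>CS[C:9]([S:4][c:1]1cccc(Oc2ccccc2)c1)=[O:2]`, and read off the groups on the reacting atoms. As drawn, from left to right, this step is a 1,3 shift of an aryl group from oxygen to sulfur in O-aryl thiono compounds.

The reactant is a single neutral molecule. Its central carbon, C9, has three neighbours: the sulfur S4 through a double bond, the oxygen O2 through a single bond, and a methylthio group through a second sulfur atom. S4 is terminal and is bonded to C9 alone. O2 has two neighbours, C9 and the ring carbon C1, which ties the thiono carbon to a benzene ring. C1 bears no hydrogen, and each of the two ring carbons beside it bears one. A phenoxy group sits meta to C1, and its oxygen links this ring to a second, unsubstituted benzene ring. Read along the chain S4, C9, O2, C1: S4 and C1 stand at its two ends and share no bond in the reactant.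

One bond breaks and one forms at the ring carbon: C1-O2 breaks and C1-S4 forms. Around the central carbon, O2-C9 rises to a double bond and C9-S4 drops to a single bond. New in the product are a carbonyl group at C9, with O2 now terminal, and a sulfur S4 that bridges C9 and C1.

Harmonic frequencies, geometries and energies all come from B3LYP-D3(BJ)/def2-SVP; an ideal gas, 1 atm, 298.15 K; both barriers are heights above the reactant at its lowest located minimum; throughout this class one molecule passes through the saddle point. A free energy of activation holds more than the electronic barrier: the changes in zero-point energy and thermal enthalpy, and the entropy change times minus the temperature. This step shows 41.4 kcal/mol as electronic barrier and 40.0 kcal/mol in free energy, hence a correction of -1.4 kcal/mol. 253 of this class's steps give a median correction of -1.1 kcal/mol; their middle four fifths span -1.8 kcal/mol to -0.4 kcal/mol; the step told here lies inside that range. Once 1.1 kcal/mol was taken off, the electronic barrier came within the margin, 0.7 kcal/mol, of the barrier in free energy in at least four of five counted steps; estimate a further step likewise. Here: 41.4 kcal/mol less 1.1 kcal/mol leaves 40.3 kcal/mol, against 40.0 kcal/mol computed: 0.3 kcal/mol apart, inside the margin.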